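In `C1C[N+:4]([O-:9])=[CH:6]C1.C[C:5]([N+](=O)[O-])=[CH2:8]>>C[C@:5]1([N+](=O)[O-])[C@H:6]2CCC[N:4]2[O:9][CH2:8]1` I have two bonds to make: C6-C5 and O9-C8. C6-N4 drops to a single bond. C5-C8 drops to a single bond too. Both of those are drawn double on the left and single on the right. The step drawn here, read from left to right, is a 1,3-dipolar cycloaddition of a nitrone to an alkene.

Now I read the partners atom by atom. `C1C[N+:4]([O-:9])=[CH:6]C1` is a five-membered ring with one nitrogen, N4. N4 carries the positive charge. O9 is bonded to N4 and carries the negative charge. C6 is the ring carbon double-bonded to N4, and it bears one hydrogen. The other three ring atoms are methylene carbons. `C[C:5]([N+](=O)[O-])=[CH2:8]` has no ring. C5 bears a methyl group and a nitro group. C8 is a methylene end, double-bonded to C5.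

So the pairing is fixed by the labels: O9 has to reach C8, and C6 has to reach C5. That closes a new ring through C5, C6, N4, O9 and C8, five atoms in all, in `C[C@:5]1([N+](=O)[O-])[C@H:6]2CCC[N:4]2[O:9][CH2:8]1`. N4 and C6 stand in both the old ring and the new one. C5 ends up with four carbon or nitrogen neighbours: the methyl carbon, the nitro nitrogen, C6 and C8.

I commit to tracking C6-C5 and O9-C8 along the path. Unless something else is named, an energy here is an electronic energy at B3LYP-D3(BJ)/def2-SVP in the gas phase and a barrier is counted from the complex of the two partners. By bond order is meant the Wiberg bond order in the IAO basis, by charge the IAO charge.

I start with the distances at C6 and C8. The point at 4% of the stretch of the path in which the bonds change has an electronic energy at B3LYP-D3(BJ)/def2-SVP in the gas phase of 2.2 kcal/mol above the complex of the two partners, with 2.78 Å for C6-C5 (bond order 0.05), 2.33 Å for O9-C8 (0.14).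

How high is the top of the climb? The calculation gives a barrier of 10.1 kcal/mol at B3LYP-D3(BJ)/def2-SVP in the gas phase, in electronic energy, above the complex of the two partners. Beside it stands a barrier of 10.9 kcal/mol at ωB97M-V/def2-TZVP//B3LYP-D3(BJ)/def2-SVP in the gas phase, in electronic energy, above the complex of the two partners.

Where does the transition state lie? The transition state lies at 49% of the stretch of the path in which the bonds change. Is that early or late? Early or late is judged here by the bond orders: on average the two forming bonds have come 42% of their way at the transition state (early under 40%, late over 60%), which makes it central; the place on the way, in per cent of the stretch, is a second measure.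

Which new bond has come further there? At the transition state, O9-C8 is further along than C6-C5. Do the two bonds change together or one after the other? Along the path C6-C5 lags behind O9-C8. O9-C8 has made half of its change by 44% of the stretch of the path in which the bonds change, and C6-C5 has made half of its change by 68% of that stretch. The path has a single stage.

I go back to C6 and C8 once more. The point at 98% of the stretch of the path in which the bonds change has an electronic energy at B3LYP-D3(BJ)/def2-SVP in the gas phase of 8.0 kcal/mol below the complex of the two partners, with 1.71 Å for C6-C5 (bond order 0.84), 1.45 Å for O9-C8 (0.93). From the point at 98% of that stretch the energy has 5.7 kcal/mol yet to fall to the minimum at the product end of the path. In the calculation, the step has a -13.7 kcal/mol reaction energy at B3LYP-D3(BJ)/def2-SVP in the gas phase, in electronic energy, between the minima at the two ends of the path.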